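`C[CH:4](C)[C:7](C)(C)[C:8](N)=O`

The ring in which the bonds change holds four atoms at the saddle point, C4, C7, C8 and H4, and the step that passes through it is drawn as `C[CH:4](C)[C:7](C)(C)[C:8](N)=O>>C[C:4](C)=[C:7](C)C.N[CH:8]=O`. What changes in this step is this: a carbon-hydrogen bond forms, a carbon-carbon bond breaks, a carbon-hydrogen bond breaks and a carbon-carbon single bond becomes a double bond; the class of this step holds steps that start from one molecule, taken from two public data sets and computed anew, that share one pattern of such changes with it. For the class it counts which bonds change and which of them share an atom, nothing else in the molecule; no member has more than 10 non-hydrogen atoms.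

The reactant `C[CH:4](C)[C:7](C)(C)[C:8](N)=O` is one open-chain primary amide with seven carbon atoms, four of them in methyl groups. Its carbonyl carbon C8 carries the doubly bonded oxygen and an amino group, and its remaining bond goes to C7. C7 is a quaternary carbon: it is bonded to C8, to C4 and to two methyl groups. C4 is a tertiary carbon, bonded to C7, to two methyl groups and to H4. H4 is the one hydrogen on C4; C7 bears no hydrogen, and C8 bears none in the reactant. H4 and C8 therefore stand on two adjacent carbons, C4 and C7.

One molecule gives two. C4-H4 breaks, C7-C8 breaks and C8-H4 forms, which hands H4 from C4 to C8. C7-C4 rises to a double bond. That new double bond belongs to `C[C:4](C)=[C:7](C)C`, tetramethylethylene, in which C4 and C7 each bear two methyl groups. The new C8-H4 bond belongs to `N[CH:8]=O`, formamide, in which C8 bears the former H4, the oxygen and the amino group.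

In this class one molecule passes through the saddle point; level, geometries and harmonic frequencies: B3LYP-D3(BJ)/def2-SVP; an ideal gas, 298.15 K, 1 atm; barriers count from the minimum at the reactant end of the path. To the electronic barrier are added the changes in zero-point energy and thermal enthalpy and the entropy term, which is minus the temperature times the change in entropy. For this step the calculation gives 93.2 kcal/mol in electronic energy and 90.1 kcal/mol in free energy: its correction is -3.1 kcal/mol. Among 270 steps of this class the correction runs from -6.1 kcal/mol to -2.0 kcal/mol in four cases of five, with -3.1 kcal/mol as its median; the step told here lies inside that range. To estimate a further step of this class, take 3.1 kcal/mol off its electronic barrier and expect to be within 3.0 kcal/mol, as for at least four in five counted steps. Here: 93.2 kcal/mol less 3.1 kcal/mol leaves 90.1 kcal/mol, against 90.1 kcal/mol computed: 0.0 kcal/mol apart, inside the margin.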